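`CC(=O)/[CH:2]=[N+:4](/C)[O-:8].N#CC[CH:5]=[CH2:1]>>CC(=O)[C@@H:2]1[N:4](C)[O:8][CH2:1][C@@H:5]1CC#N`

`CC(=O)/[CH:2]=[N+:4](/C)[O-:8].O=[N+]([O-])[CH:5]=[CH2:1]>>CC(=O)[C@@H:2]1[N:4](C)[O:8][CH2:1][C@@H:5]1[N+](=O)[O-]`

As drawn, from left to right, either reaction is a 1,3-dipolar cycloaddition of a nitrone to an alkene.

The cyanomethyl member and the nitro member start from one and the same nitrone. Its C2 carries an acetyl group and is double-bonded to N4, and N4 carries a methyl group and the oxygen O8. As drawn, N4 has the formal positive charge and O8 the formal negative one. The partner in each member is a terminal alkene: C1 is a bare methylene end, double-bonded to C5, and C5 carries one hydrogen and one substituent.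

Two bonds form in both members. C2-C5 joins the nitrone carbon to the substituted alkene carbon, and O8-C1 joins the nitrone oxygen to the methylene end. C2-N4 drops to a single bond, C5-C1 drops to a single bond, and no bond is drawn as breaking.

The one change is the group on C5. The cyanomethyl member has a methylene carrying a cyano group there, and the nitro member has a nitro group, attached through its nitrogen. Either way the group stands directly on an atom that takes a new bond.

Each product is a saturated five-membered ring of C2, N4, O8, C1 and C5, with no formal charges. The acetyl group stays on C2, the methyl group on N4, and the changed group on C5.

Every barrier below is an electronic energy at B3LYP-D3(BJ)/def2-SVP; either member's barrier starts from the separated molecules; no lower barrier is named where the two lie within 1.0 kcal/mol; each structure is the one optimised in the gas phase, with the solvent model added by a single-point calculation. The members are compared by their exo transition states, and the endo ones are left out. The barriers in the gas phase are 9.6 kcal/mol for the cyanomethyl member and 5.8 kcal/mol for the nitro member; the gap is 3.8 kcal/mol, and the lower barrier is the nitro member's. In a conductor-like polarizable continuum model of toluene the barrier is 10.8 kcal/mol for the cyanomethyl member and 6.3 kcal/mol for the nitro member: the nitro member has the lower barrier, by 4.5 kcal/mol. With the change of medium the cyanomethyl member's barrier moves by +1.2 kcal/mol and the nitro member's by +0.5 kcal/mol; taken as the nitro member's barrier less the cyanomethyl member's, the gap is -3.8 kcal/mol in the gas phase and -4.5 kcal/mol in the conductor-like model of toluene, a move of 0.7 kcal/mol. Over 211 counted pairs, made of 286 reactions of this class, barriers move by 1.6 kcal/mol in the median, gaps by 0.3 kcal/mol, each taken without its sign; in eight of ten pairs the gap moves by 0.5 kcal/mol at most; among the 136 pairs with a called gap in the gas phase the order is the same in the conductor-like model of toluene for 125, the other way round for none and too close to call for 11; this pair is one of those counted. With a further pair of the class in view, what the gap is in the gas phase serves as the estimate in the conductor-like model of toluene, and eight of ten stay within 0.5 kcal/mol of that; against a gap's 0.3 kcal/mol, a barrier's own median move is 1.6 kcal/mol: twice as much or more; these numbers leave aside how near the continuum model comes to the truth. This pair's own move of the gap, 0.7 kcal/mol, lies beyond the 0.5 kcal/mol that covers eight cases of ten; and the order stands: the lower barrier is the nitro member's in the gas phase and in the conductor-like model of toluene.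

How often such an estimate holds was counted on some computed cases of the class; for further cases it may hold less often.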